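What has to happen to the bonds in `O=[C:1]1[CH2:4]/[C:5](=C\c2ccccn2)[O:3]1>>O=[C:1]=[O:3].C(c1ccccn1)=[C:5]=[CH2:4]`?

The bonds to name are C4-C1 and O3-C5: both have to break, and the new double bonds of the drawing lie between atoms already joined. The step drawn here, read from left to right, is a loss of carbon dioxide from a 4-alkylidene beta-lactone to an allene. The reactant is a four-membered ring of C1, C4, C5 and O3. C1 is the carbonyl carbon: it bears an exocyclic oxygen and links the ring oxygen O3 to the methylene carbon C4. C5 stands between C4 and O3 and carries an exocyclic double bond to a methine carbon. That methine carbon bears a pyridine ring, attached through the ring carbon next to the nitrogen. The four-membered ring opens across two opposite sides and gives two molecules. C1-O3 rises to a double bond, and C1 now bears two double bonds to oxygen in carbon dioxide. C4-C5 rises to a double bond, and C5 in the allene now bears two double bonds, one to the methylene end C4 and one to the methine carbon.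

Gas phase, electronic energies, barriers from the reactant at its lowest located minimum; the geometries come from B3LYP-D3(BJ)/def2-SVP. This step's barrier is 52.0 kcal/mol at B3LYP/def2-SVP and 51.8 kcal/mol at B3LYP-D3(BJ)/def2-SVP: it moves by -0.2 kcal/mol. For that change the class's median is -0.8 kcal/mol over 60 steps computed alike; eight of ten lie between -1.4 kcal/mol and -0.4 kcal/mol; this step lies over the upper end of that span. For a next step computed alike expect the barrier at B3LYP-D3(BJ)/def2-SVP within 0.6 kcal/mol of its barrier at B3LYP/def2-SVP plus the class's median: the sum lay that near in eight of ten or more of the steps counted. Taken as it is, this step's barrier at B3LYP/def2-SVP misses the one at B3LYP-D3(BJ)/def2-SVP by 0.2 kcal/mol; adding the median gives 51.2 kcal/mol and leaves 0.6 kcal/mol: within the allowance; here the barrier at B3LYP/def2-SVP taken as it is lies nearer than the sum; the allowance is the greater distance from the median to an end of the span, so a step past the end nearer the median may still lie within it. This step belongs to the 60 steps counted.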